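In `O[C@@H]1[C@@H]2[O:2][CH2:1][C@H:7]12>>O[C@@H]1[C@H]([O+:2]=[CH-:1])[CH2:7]1`, C7-H1 forms, C1-H1 breaks and C7-C1 breaks. A carbon-hydrogen bond forms, a carbon-carbon bond breaks, a carbon-hydrogen bond breaks and a carbon-oxygen single bond becomes a double bond: this pattern the step shares with the other members of its class, steps that start from one molecule, all from two public data sets, all recomputed at one level. The sorting looks at the changing bonds and at which of them share an atom, at nothing beyond in the molecule; the members hold up to 10 non-hydrogen atoms.

What is the starting molecule? It is a bicycle of five ring atoms: four carbons and O2. A three-membered carbon ring holds C7, a carbon bearing the hydroxyl group and a carbon bonded to O2. A four-membered ring holds C7, C1, O2 and the oxygen-bearing carbon, and the two rings share the bond between that carbon and C7.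

What sits at the reacting atoms? C1 is a methylene carbon between O2 and C7, and H1 is one of its two hydrogens. C7 bears one hydrogen and is bonded to both other carbons of the three-membered ring. O2 is an ether oxygen.

Which atom takes up H1? C7 takes it from C1, and the break of C7-C1 in the same step opens the four-membered ring. At the saddle point, three of the four named atoms form a ring, and the other lies outside it.

What is new in the product? It is `[CH-:1]=[O+:2][C@@H]1[CH2:7][C@@H]1O`, in which C7 is a methylene carbon and C1-O2 is a double bond. O2 carries a formal positive charge. C1, with one hydrogen, carries a formal negative charge at the open end of the chain.

In this class one molecule passes through the saddle point; its barriers here are measured from the minimum at the reactant end of the path, at B3LYP-D3(BJ)/def2-SVP, gas phase, on that level's own geometries and harmonic frequencies. A barrier with zero-point energy is the electronic barrier plus the change in the energy that vibrations retain at absolute zero. This step's barrier: 85.1 kcal/mol in electronic energy, 80.6 kcal/mol with zero-point energy; the correction is -4.5 kcal/mol. In the 199 steps counted for this class the median correction is -4.3 kcal/mol, four in five from -5.3 kcal/mol to -3.2 kcal/mol; this step's correction lies inside that range. For a further step of the class: its electronic barrier less 4.3 kcal/mol, margin 1.1 kcal/mol: enough in at least four of five counted steps. On this step the rule predicts 80.8 kcal/mol, the calculation finds 80.6 kcal/mol, 0.2 kcal/mol away, inside the margin.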